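In `O=C1CC[N+:5](=[CH2:6])[N-:4]1.FC(F)(F)OC[C:2]#[CH:9]>>O=C1CC[N:5]2[CH2:6][C:2](COC(F)(F)F)=[CH:9][N:4]12`, the bonds to be made are C6-C2 and N4-C9. C6-N5 is drawn double on the left and single on the right, and C2-C9 is drawn triple on the left and double on the right. The step drawn here, read from left to right, is a 1,3-dipolar cycloaddition of an azomethine imine to an alkyne. Partner A is `[CH2:6]=[N+:5]1CCC(=O)[N-:4]1`, which bears N4, N5 and C6, and partner B is `[CH:9]#[C:2]COC(F)(F)F`, which bears C2 and C9.

Partner A is a five-membered ring. In it, N4 carries the negative formal charge and is bonded to the carbonyl carbon, while N5 carries the positive formal charge and the methylene end C6. In partner B, C9 is the alkyne carbon that bears hydrogen, and C2 bears a methylene group linking it to the trifluoromethoxy group. The product has two five-membered rings that share a nitrogen-nitrogen bond.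

Two carbon termini and two very different ends of the dipole now meet, and the drawing leaves several matters open. How long are the new bonds at the transition state, and how far has each come? Charges are IAO charges and bond orders are Wiberg bond orders in the IAO basis, at B3LYP-D3(BJ)/def2-SVP. The optimised saddle point has a single imaginary frequency of 378i cm-1 and shows 2.28 Å for C6-C2 and 2.16 Å for N4-C9 at the transition state. The path ends with C6-C2 measuring 1.52 Å at the product end of the path and N4-C9 measuring 1.38 Å.

In terms of bond order, the bond order of C6-C2 at the transition state, 0.29, and that of N4-C9, 0.31, are about the same. C6-C2 stands at 29% of its change in bond order at the transition state, and N4-C9 stands at 27% of its change in bond order. C6-C2 and N4-C9 are about equally far along at the transition state, with a synchronicity of 0.96 at the transition state. The transition state also carries a C6-N5 bond order of 1.43 at the transition state and a C2-C9 bond order of 2.49.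

Where between reactants and product does this structure lie, and does anything intervene along the way? The saddle point is early, and the path has a single stage.

Which partner gives up electrons as the two approach? Partner A has given up 0.09 e of charge at the transition state, and partner B has taken up 0.09 e of charge at the transition state. For the energies that come next, unless something else is named, barriers are counted from the separated molecules and given in electronic energy with zero-point energy, in the gas phase, at ωB97M-V/def2-TZVP//B3LYP-D3(BJ)/def2-SVP. The frontier orbitals offer two possible pairings: the gap from the HOMO of partner A to the LUMO of partner B at B3LYP-D3(BJ)/def2-SVP, 6.2 eV, and the gap from the HOMO of partner B to the LUMO of partner A at B3LYP-D3(BJ)/def2-SVP, 6.3 eV, are about the same.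

What does it cost, in electronic energy, to bend each partner into shape? The electronic distortion energy of partner A at B3LYP-D3(BJ)/def2-SVP in the gas phase, 10.0 kcal/mol, and that of partner B, 10.8 kcal/mol, are about the same. Opposite this cost the calculation places an electronic interaction energy of -19.4 kcal/mol between the two distorted partners at the transition state at B3LYP-D3(BJ)/def2-SVP in the gas phase.

How high is the barrier, and where does the step end? The calculation gives a 7.7 kcal/mol barrier at ωB97M-V/def2-TZVP//B3LYP-D3(BJ)/def2-SVP in the gas phase, in electronic energy with zero-point energy, above the separated molecules. The step ends at a -57.5 kcal/mol reaction energy at ωB97M-V/def2-TZVP//B3LYP-D3(BJ)/def2-SVP in the gas phase, in electronic energy with zero-point energy, between the separate, relaxed molecules of the two sides.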